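What could the forecaster see, and what was hidden from it? It saw the reactant `[H]/N=[C:1]1/[NH:2][C:7]1(CC)[CH3:8]`, the product `[H]/N=[C:1]([CH3:8])\[C:7](CC)=[N:2]/[H]`, the list of bonds that change, and the level and medium of the calculation. No energy, length or bond order was shown to it.

What do the drawn structures say? In the reactant C1, N2 and C7 make a ring of three atoms. C1 carries an exocyclic imine group, and C7 carries an ethyl group and the methyl carbon C8. In the product the ring is open. C8-C1 forms, C8-C7 breaks, C1-N2 breaks, and C7-N2 rises to a double bond. The reacting atoms C1, N2, C7 and C8 form a ring of four atoms at the transition state.

How did the forecaster picture the saddle point? The forecaster reasoned that the opening of C1-N2 triggers the step, so it expected this bond to be considerably stretched there. It thought that electron deficiency building at C1 would pull the methyl group over from C7. The forecaster pictured C8 bridging between C7 and C1. It reasoned that the methyl group would have to be about midway in its transfer, so the transition state should be central.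

How did it come to a barrier? The forecaster judged methyl to be a poor migrating group, and it thought the ring bond between carbon and nitrogen would be strong. It expected the opening of the small ring and the incipient imine to help, so the barrier should stay under that of an unassisted methyl shift.

What does the geometry look like? At the saddle point the calculation gives 2.13 Å for C8-C1 and 1.84 Å for C8-C7 and 2.42 Å for C1-N2 at the transition state.

How far has each bond changed? A word on the measures: bond orders are Wiberg bond orders in the IAO basis and charges are IAO charges, at B3LYP-D3(BJ)/def2-SVP on the data set's geometries. On the three forming and breaking bonds: C8-C1 stands at 32% of its change in bond order at the transition state, C8-C7 stands at 49% of its change in bond order, and C1-N2 stands at 80% of its change in bond order. For the ring bond and the new bond to methyl, at the transition state, C1-N2 is further along than C8-C1. As an average, the three forming and breaking bonds have made 54% of their change in bond order on average at the transition state. For the fourth bond the calculation gives a C7-N2 bond order of 1.41.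

How are the energies counted? The convention is this: unless something else is named, an energy here is an electronic energy at B3LYP-D3/TZVP in the gas phase, and a barrier is counted from the reactant as the data set optimised it on its own. The energies are the RGD1 data set's own, at B3LYP-D3/TZVP; the set assigned the saddle point to this reaction with a trained classifier and reports no path followed from it at a DFT level; bond orders and charges are ours, at B3LYP-D3(BJ)/def2-SVP on the data set's geometries.

How high is the saddle point? The calculation gives a barrier in electronic energy at B3LYP-D3/TZVP in the gas phase (above the reactant as the data set optimised it on its own) that comes to 61.5 kcal/mol. Between the two sides it gives a -22.7 kcal/mol reaction energy in electronic energy at B3LYP-D3/TZVP in the gas phase (between the molecules of the two sides, each as the data set optimised it on its own). For the back reaction it gives a reverse barrier in electronic energy at B3LYP-D3/TZVP in the gas phase (above the product as the data set optimised it on its own) that comes to 84.2 kcal/mol.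

What became of the forecast, item by item? On the new bond to the methyl carbon: the blind forecast of 2.00 Å for C8-C1 at the transition state came out 0.13 Å too short, which counts as a hit. On the ring bond: the forecast of 2.10 Å for C1-N2 came out 0.32 Å too short. On the position of the saddle point: the blind forecast that the transition state would be central holds: the saddle point is central. On the height: the blind forecast of 39.0 kcal/mol for the barrier in electronic energy at B3LYP-D3/TZVP in the gas phase (above the reactant as the data set optimised it on its own) came out 22.5 kcal/mol too low.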